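At the reactant end of the path, two intact, neutral molecules stand as drawn on the left of the reaction, and no bond has started to change: `[CH3:3][OH:8].Fc1cc(F)cc([N:4]=[CH2:9])c1>>[CH2:3]=[O:8].Fc1cc(F)cc([NH:4][CH3:9])c1`. The step drawn here, read from left to right, is an uncatalysed transfer of two hydrogens from an alcohol to an imine.

The alcohol is methanol, `[CH3:3][OH:8]`. Its carbon C3 carries the hydroxyl oxygen O8 and three hydrogens, H3 among them, and O8 carries one hydrogen, H8. The imine is `Fc1cc(F)cc([N:4]=[CH2:9])c1`, with a double bond between C9 and N4. C9 is a methylene end: beside N4 it bears two hydrogens and no other group. N4 bears an aryl group and no hydrogen. That group is a benzene ring attached through one ring carbon, with fluorine atoms on the two positions meta to that carbon and hydrogens on the three remaining positions. The aryl group is thus the one substituent on the reacting atoms of the imine, and the fluorine atoms stand on the ring, on no reacting atom.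

Four bonds to hydrogen change in the step. H3 passes from carbon to carbon: H3-C3 breaks, and the new bond H3-C9 forms. H8 passes from oxygen to nitrogen: O8-H8 breaks, and the new bond H8-N4 forms. Two bonds therefore form and two break, and each of the two hydrogens passes from one partner to the other. The two bonds between heavy atoms change their order and stay in place: C3-O8 rises to a double bond, and C9-N4 drops to a single bond. No bond forms between a heavy atom of one partner and a heavy atom of the other, so the two heavy-atom frameworks remain separate molecules.

Methanol thus becomes formaldehyde, `[CH2:3]=[O:8]`: C3 keeps its other two hydrogens, and O8 bears none. The imine becomes the secondary amine `Fc1cc(F)cc([NH:4][CH3:9])c1`: C9, now with three hydrogens, is a methyl group on N4, and N4 bears the former H8, that methyl group and the aryl group. The ring and its fluorine atoms pass through the step with their bonds as drawn.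

How far a bond has come means the share that it has made of its change in Wiberg bond order between the path's two ends; energies are electronic, at B3LYP-D3(BJ)/def2-SVP, in the gas phase, counted from the complex of the two partners. The step has a barrier of 28.8 kcal/mol and a reaction energy of -7.5 kcal/mol. The saddle point in numbers: H3-C9 1.51 Å (bond order 0.35), H8-N4 1.17 Å (bond order 0.56), H3-C3 1.28 Å (bond order 0.58) and O8-H8 1.31 Å (bond order 0.33). 49%: so far, on the mean, the four forming and breaking bonds have come at the saddle point; over 38 steps of the class, computed alike, the median is 52%, and the middle eight tenths run from 49% to 56%: this step lies at the lower edge of that span, within a point of its end. Of these steps the half with a reaction energy of +2.2 kcal/mol or under has its saddle points at a median of 50%, the other half at 53%: in this class the bonds have come less far at the saddle points of the less uphill steps; this step is of the less uphill half. Beside two other classes computed alike, from the most downhill on, each with its median reaction energy and the median of how far the bonds have come at its saddle points: a 1,3-dipolar cycloaddition of a nitrile ylide to an alkyne, 47 steps: -91.4 kcal/mol, 16%; a Diels-Alder reaction of a 2-pyrone with an alkene, 32 steps: -13.6 kcal/mol, 40%; this step's class, 38 steps: +2.2 kcal/mol, 52%. Eight of ten or more of the steps of this step's class keep within 4 points of its median; allow for as much on a next step of the class; less far the less uphill that next step is. At the more reliable ωB97M-V/def2-TZVP the median reaction energy for the Diels-Alder reaction of a 2-pyrone with an alkene would be about -21 kcal/mol in place of -13.6 kcal/mol.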